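In `C[S@@:8](=[O:2])[CH2:5][CH2:3]c1cccc(C#N)c1>>C[S:8][OH:2].N#Cc1cccc([CH:3]=[CH2:5])c1`, which bonds have to be made and which broken? You form H3-O2, and you break H3-C3 and C5-S8. The step drawn here, read from left to right, is a sulfoxide syn elimination.

What do you start from? The reactant `C[S@@:8](=[O:2])[CH2:5][CH2:3]c1cccc(C#N)c1` is one molecule, a sulfoxide. Its sulfur, S8, carries a methyl group, a double bond to O2 and the chain carbon C5, and it is drawn with a defined configuration. C5 is a methylene carbon joined to C3. C3 is another methylene carbon, and it bears H3 and a benzene ring. That ring has a cyano group meta to the chain.

And what do you end with? There are two molecules. The first is `C[S:8][OH:2]`, methanesulfenic acid, with a methyl group on S8 and a single bond from S8 to O2. H3 passes from C3 to O2, which makes O2 a hydroxyl oxygen, and S8 is drawn with no configuration here. The second is `[CH2:5]=[CH:3]c1cccc(C#N)c1`, a styrene with its cyano group meta to the vinyl group. C3-C5 rises to a double bond, and C5 is now the terminal methylene end of the vinyl group.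

The comparison is of electronic energies in the gas phase; each reaction energy is taken between the separate, relaxed molecules of the two sides; the two levels differ in how the energy is computed, not in the structures: the geometries are those of B3LYP-D3(BJ)/def2-SVP. From B3LYP/def2-SVP to B3LYP-D3(BJ)/def2-SVP this step's reaction energy goes from 4.4 kcal/mol to 11.4 kcal/mol; the shift is +7.0 kcal/mol. In this class, with 87 steps counted, the median shift is +7.5 kcal/mol and eight of ten fall between +6.2 kcal/mol and +11.4 kcal/mol; this step is among those counted and lies inside that span. On a further step of the class, add 7.5 kcal/mol to its reaction energy at B3LYP/def2-SVP to estimate the one at B3LYP-D3(BJ)/def2-SVP, give or take 3.9 kcal/mol (how far that span reaches from its median); such a margin covers the move from one level to the other and says nothing of the error left at the second. Applied to this step, the rule turns 4.4 kcal/mol into 11.9 kcal/mol (plus 7.5 kcal/mol); at B3LYP-D3(BJ)/def2-SVP the calculation gives 11.4 kcal/mol, 0.5 kcal/mol away, inside the margin. A basis as small as def2-SVP describes oxidised sulfur poorly. With the geometries unchanged, a better level, ωB97M-V/def2-TZVP, gives this step a reaction energy of +18.6 kcal/mol.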